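The bonds to be made and broken stand in `C[SiH:8](C)[CH2:9][C:3](c1cccc([N+](=O)[O-])c1)=[O:1]>>C[SiH:8](C)[O:1][C:3](c1cccc([N+](=O)[O-])c1)=[CH2:9]`: Si8-O1 forms and Si8-C9 breaks. As drawn, from left to right, this step is a 1,3-shift of a silyl group from carbon to oxygen.

Start with the reactant, `C[SiH:8](C)[CH2:9][C:3](=[O:1])c1cccc([N+](=O)[O-])c1`. It is a ketone: C3 carries the doubly bonded oxygen O1, a benzene ring and the methylene carbon C9. C9 bears two hydrogens and is joined to Si8 as well as to C3. Si8 is the silicon of a dimethylsilyl group: it carries two methyl groups and one hydrogen, and its fourth bond runs to C9. O1 has no neighbour other than C3. The six-membered ring bears a nitro group, meta to the ring carbon that holds C3. The nitro nitrogen carries a formal plus charge and one of its oxygens a formal minus charge, so the molecule as a whole is neutral. The ring, the nitro group, the two methyl groups and the hydrogen on silicon have no bond among those that change.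

Four atoms take part: Si8 is bonded to C9, C9 to C3 and C3 to O1, a chain with silicon at one end and oxygen at the other. Si8-O1 joins the two ends of that chain. C9-C3 rises to a double bond and C3-O1 drops to a single bond.

The product, `[CH2:9]=[C:3]([O:1][SiH:8](C)C)c1cccc([N+](=O)[O-])c1`, is a silyl enol ether. New in it are the Si8-O1 bond and the C9-C3 double bond: O1 now bears Si8 and C3, and C9 is a methylene end.

On geometries from B3LYP-D3(BJ)/def2-SVP throughout: electronic energies in the gas phase, with barriers from the reactant at its lowest located minimum. Between B3LYP-D3(BJ)/def2-SVP and B3LYP-D3(BJ)/def2-TZVP this step's barrier moves by -2.0 kcal/mol: from 34.9 kcal/mol to 32.9 kcal/mol. Of its class 83 steps are computed alike: for them that move has a median of -1.6 kcal/mol, and eight of ten lie between -2.1 kcal/mol and -1.2 kcal/mol: this step lies inside that span. The barrier at B3LYP-D3(BJ)/def2-SVP with the class's median added came within 0.5 kcal/mol of the barrier at B3LYP-D3(BJ)/def2-TZVP in eight of ten or more of these steps: allow for as much on a next step of the class. This step's own sum, 33.3 kcal/mol, misses its barrier at B3LYP-D3(BJ)/def2-TZVP by 0.4 kcal/mol: within the allowance; taken as it is, the barrier at B3LYP-D3(BJ)/def2-SVP misses that at B3LYP-D3(BJ)/def2-TZVP by 2.0 kcal/mol; this step is one of the 83 steps counted.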